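`CC(C)(C)[N:1]=[N+:5]=[N-:6].FC(F)C[C:4]#[CH:9]`

Notes to self on this step, straight from the drawing: a tert-butyl group sits on N1 at one end of the azide, N6 at the other end bears no substituent, and the alkyne has a hydrogen on C9 and a difluoroethyl chain on C4. Drawn out, the reaction is `CC(C)(C)[N:1]=[N+:5]=[N-:6].FC(F)C[C:4]#[CH:9]>>CC(C)(C)[n:1]1[n:5][n:6][c:4](CC(F)F)[cH:9]1`. The step drawn here, read from left to right, is a 1,3-dipolar cycloaddition of an azide to an alkyne. N1-C9 forms and N6-C4 forms, so a ring of five atoms closes, with the tert-butyl group on N1 right beside the hydrogen-bearing C9 and the chain on C4.

The forecaster judged both partners unactivated, a tertiary alkyl azide meeting a terminal alkyl alkyne. The forecaster expected little electronic acceleration from a difluoromethyl group one carbon removed from C4. The tert-butyl group near the forming N1-C9 bond was expected to raise the barrier somewhat. From the structures one would expect a strongly negative reaction energy from turning two pi bonds into two sigma bonds. The forecaster reasoned that the new ring would add to that gain. The tert-butyl group should trim the value slightly.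

So how high is the saddle point? Energies are given in electronic energy at ωB97M-V/def2-TZVP//B3LYP-D3(BJ)/def2-SVP in the gas phase and a barrier is counted from the separated molecules, unless something else is named. The calculation arrives at a barrier that comes to 19.3 kcal/mol in electronic energy above the separated molecules at ωB97M-V/def2-TZVP//B3LYP-D3(BJ)/def2-SVP in the gas phase. For this climb, the blind forecast of 24.5 kcal/mol for the barrier in electronic energy above the separated molecules at ωB97M-V/def2-TZVP//B3LYP-D3(BJ)/def2-SVP in the gas phase came out 5.2 kcal/mol too high.

Now through the kinds of energy, one at a time. Zero-point energy is the first correction, with a barrier that comes to 20.1 kcal/mol in electronic energy with zero-point energy above the separated molecules at ωB97M-V/def2-TZVP//B3LYP-D3(BJ)/def2-SVP in the gas phase. At B3LYP-D3(BJ)/def2-SVP in the gas phase, electronic energy with zero-point energy in place of electronic energy moves the barrier, counted from the separated molecules, by 0.8 kcal/mol: the two values count as about the same. Enthalpy comes next, at a barrier that comes to 19.8 kcal/mol in enthalpy above the separated molecules at ωB97M-V/def2-TZVP//B3LYP-D3(BJ)/def2-SVP in the gas phase. At B3LYP-D3(BJ)/def2-SVP in the gas phase, enthalpy in place of electronic energy moves the barrier, counted from the separated molecules, by 0.5 kcal/mol: the two values count as about the same. Free energy is the next stop, and here the computed value is a barrier that comes to 32.0 kcal/mol in free energy (harmonic, 1 atm) above the separated molecules at ωB97M-V/def2-TZVP//B3LYP-D3(BJ)/def2-SVP in the gas phase. At B3LYP-D3(BJ)/def2-SVP in the gas phase, free energy (harmonic, 1 atm) in place of electronic energy raises the barrier, counted from the separated molecules, by 12.7 kcal/mol. Treating the low modes after Grimme yields a barrier that comes to 33.4 kcal/mol in free energy (low modes after Grimme, 1 atm) above the separated molecules at ωB97M-V/def2-TZVP//B3LYP-D3(BJ)/def2-SVP in the gas phase.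

The standard state of a free energy for dissolved species is the reference concentration at which each molecule is counted, in place of a reference pressure. The harmonic treatment on the molar standard state yields a barrier that comes to 30.1 kcal/mol in free energy (harmonic, 1 M) above the separated molecules at ωB97M-V/def2-TZVP//B3LYP-D3(BJ)/def2-SVP in the gas phase. The Grimme treatment on that standard state stands at a barrier that comes to 31.5 kcal/mol in free energy (low modes after Grimme, 1 M) above the separated molecules at ωB97M-V/def2-TZVP//B3LYP-D3(BJ)/def2-SVP in the gas phase.

Last, where the step leads. The path ends at a reaction energy that comes to -72.2 kcal/mol in electronic energy between the minima at the two ends of the path at ωB97M-V/def2-TZVP//B3LYP-D3(BJ)/def2-SVP in the gas phase. The geometry method shows a reaction energy that comes to -70.4 kcal/mol in electronic energy between the minima at the two ends of the path at B3LYP-D3(BJ)/def2-SVP in the gas phase. The separated sides show a reaction energy that comes to -76.2 kcal/mol in electronic energy between the separate, relaxed molecules of the two sides at ωB97M-V/def2-TZVP//B3LYP-D3(BJ)/def2-SVP in the gas phase. The blind forecast of -56.0 kcal/mol for the reaction energy in electronic energy between the separate, relaxed molecules of the two sides at ωB97M-V/def2-TZVP//B3LYP-D3(BJ)/def2-SVP in the gas phase came out 20.2 kcal/mol too high.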